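Study note on this step, drawing first: `N#CC[C@H:8]1[CH:5]=[CH:2][CH2:1][S@@:4](=O)[O:9]1>>N#CC/[CH:8]=[CH:5]\[CH:2]=[CH2:1].O=[S:4]=[O:9]`. C8 is a ring carbon with one hydrogen and a cyanomethyl side chain, and its ring neighbours are O9 and C5. C1 is the ring methylene, bonded to S4 and C2. S4 carries an exocyclic oxygen and is bonded to O9 in the ring.

The step drawn here, read from left to right, is a retro-hetero-Diels-Alder loss of sulfur dioxide from a sultine to a diene.

The reactant `N#CC[C@H:8]1[CH:5]=[CH:2][CH2:1][S@@:4](=O)[O:9]1` is a six-membered ring of C1, C2, C5, C8, O9 and S4, with its ring double bond between C2 and C5. C8 and S4 are both drawn as stereocentres. The product side is two separate molecules: the open-chain diene `[CH2:1]=[CH:2]/[CH:5]=[CH:8]\CC#N` and sulfur dioxide, `O=[S:4]=[O:9]`. Two bonds break: C1-S4 and C8-O9. No new bond joins atoms that were unbonded in the ring. In the drawing, C1-C2 rises to a double bond, C5-C8 rises to a double bond, C2-C5 drops to a single bond, and O9-S4 rises to a double bond. C1 is now the methylene end of the diene, and C8 carries the cyanomethyl side chain at the other end, drawn cis to C2 across C5-C8. Neither C8 nor S4 is a stereocentre on the product side.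

The two levels differ in how the energy is computed, not in the structures: the geometries are those of B3LYP-D3(BJ)/def2-SVP; the comparison is of electronic energies in the gas phase; each reaction energy is taken between the separate, relaxed molecules of the two sides. For this step the calculation gives a reaction energy of 13.5 kcal/mol at B3LYP-D3(BJ)/def2-SVP and of 8.3 kcal/mol at ωB97M-V/def2-TZVP; the shift is -5.2 kcal/mol. Within the class, over 326 counted steps, the same change of level shifts the reaction energy by -5.8 kcal/mol in the median, by -6.9 kcal/mol to -4.1 kcal/mol in eight of ten; this step is among those counted and lies inside that span. As to a further step of the class, the estimate of the reaction energy at ωB97M-V/def2-TZVP is the value at B3LYP-D3(BJ)/def2-SVP less 5.8 kcal/mol, usually to within 1.7 kcal/mol, that span's farthest reach from its median; such a margin covers the move from one level to the other and says nothing of the error left at the second. On this step: 13.5 kcal/mol less 5.8 kcal/mol gives 7.7 kcal/mol; the calculation at ωB97M-V/def2-TZVP has 8.3 kcal/mol; the difference, 0.6 kcal/mol, is inside the margin.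

How often such an estimate holds was counted on some computed cases of the class; for further cases it may hold less often.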